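`CC(=O)/C=C/[CH:8]=[CH:4]/C(=O)NCC(C)C.C1[CH:1]=[CH:5][CH:3]=[CH:7]1.FC(F)(F)c1cc(NC(=S)NC2CCCCC2)cc(C(F)(F)F)c1`

Two bonds have to be made, C8-C1 and C4-C7, and nothing has to break outright in this reaction as drawn: `CC(=O)/C=C/[CH:8]=[CH:4]/C(=O)NCC(C)C.C1[CH:1]=[CH:5][CH:3]=[CH:7]1.FC(F)(F)c1cc(NC(=S)NC2CCCCC2)cc(C(F)(F)F)c1>>CC(=O)/C=C/[C@@H:8]1[C@@H:4](C(=O)NCC(C)C)[C@@H:7]2C[C@H:1]1[CH:5]=[CH:3]2.FC(F)(F)c1cc(NC(=S)NC2CCCCC2)cc(C(F)(F)F)c1`. The rest of the change lies in the double bonds: C8-C4, C1-C5 and C3-C7 each drop to a single bond, and C5-C3 rises to a double bond. The reaction is a Diels-Alder reaction of an unsaturated carbonyl compound with a thiourea or squaramide beside it.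

Now the neighbours of the reacting atoms. On the substrate, C4 carries the amide carbonyl, whose nitrogen bears an isobutyl group, and C8 carries a further alkene that runs on to a methyl ketone. That alkene keeps its double bond in the product. On the cyclopentadiene, C1 and C7 are the two outer carbons of the diene unit, and both are joined to the ring's methylene carbon, which becomes the one-carbon bridge of the product. C5 and C3 lie between them and bear hydrogen only. The aryl cyclohexyl thiourea stands unchanged on both sides of the arrow, and no bond to it is made or lost as drawn.

At the transition state, how close have C8 and C1 come, and C4 and C7? Is one new bond tighter than the other? C8-C1 in the transition structure, 2.15 Å, is shorter than C4-C7, 2.23 Å. How much bonding is there in each? The Wiberg bond orders are those of GFN2-xTB. The two new bonds show a bond order of 0.34 for C8-C1 at the transition state and a bond order of 0.31 for C4-C7. What about the double bonds being given up? The reacting alkene of the substrate shows a bond order of 1.40 for C8-C4. Around the cyclopentadiene ring, the saddle point has a bond order of 1.44 for C1-C5, a bond order of 1.41 for C5-C3 and a bond order of 1.45 for C3-C7.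

How high is the step, and where does it finish? A neural network potential named OrbMol v2 yielded energies and coordinates. The potential was built to copy ωB97M-V with def2-TZVPD. Geometries and energies both carry a correction from a small network trained on similar steps at the potential's target DFT level. The measure is gas-phase electronic energy, from the starting minimum; in that minimum the molecules form one complex. The calculation puts the step at an 18.6 kcal/mol barrier. The step closes with a reaction energy of -23.1 kcal/mol from the first minimum to the last, the products staying together as one complex. Just one starting arrangement and conformer of the partners was followed. The drawing leaves out a hydrogen bond from a hydrogen on nitrogen of the aryl cyclohexyl thiourea to a carbonyl oxygen, present at all three points. Not drawn is a hydrogen bond at all three points, from another hydrogen on nitrogen of the aryl cyclohexyl thiourea to a carbonyl oxygen. The carbonyl group on the alkene lies under the diene (endo), and the other approach is not told here.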